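Let us start with what the drawing tells you. The reactant is `O[c+]1[n-][cH:9][n:7][nH]1`, a ring of five atoms: two carbons and three nitrogens. One ring carbon carries a hydroxyl group and is drawn with a positive formal charge. The other ring carbon is C9, and it carries the hydrogen H9. What sits next to C9? On one side a ring nitrogen drawn with a negative formal charge, on the other side N7, a ring nitrogen that bears no hydrogen. N7 in turn is bonded to the ring nitrogen that does bear a hydrogen. With labels the reactant is `O[c+]1[n-][cH:9][n:7][nH]1`.

Now look at the product, `OC1=[N+]=[C-:9][NH:7]N1`. The ring is still there, the hydroxyl group is still there. What is different? The former H9 now sits on N7, and C9 is drawn without hydrogen and with a negative formal charge. So two bonds change: C9-H9 breaks and N7-H9 forms. C9 and N7 are direct neighbours, so the reacting atoms C9, H9 and N7 make up a ring of three atoms at the transition state.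

That leaves you with questions. Where does H9 stand between its two partners as you walk along the path? Where on that walk does the transition state lie? How high is the barrier?

Two conventions, so that you know what each number means. For the bonds, bond orders are Wiberg bond orders in the IAO basis and charges are IAO charges. For the energies, what follows is electronic energy at B3LYP-D3(BJ)/def2-SVP in the gas phase wherever nothing else is named, with each barrier counted from the minimum at the reactant end of the path.

Begin on the reactant side and keep your eye on H9 and its distances to C9 and to N7. The calculation finds that at 28% of the stretch of the path in which the bonds change the electronic energy at B3LYP-D3(BJ)/def2-SVP in the gas phase is 72.6 kcal/mol above the minimum at the reactant end of the path, with N7-H9 at 1.42 Å (bond order 0.20), C9-H9 at 1.22 Å (0.71).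

Where is the top? According to the calculation, the transition state lies at 52% of the stretch of the path in which the bonds change. How is that position to be judged? Here, judged by how far the bond changes have come, the transition state is central. As for the two bonds taken one at a time, C9-H9 reaches half of its change at 48% of the stretch of the path in which the bonds change, and N7-H9 reaches half of its change at 50% of that stretch. Does the walk have any subdivision? In the calculation, the path has a single stage.

Now step past the top and look again at the same two distances and at how much bond order each partner holds to H9. The calculation finds that at 73% of the stretch of the path in which the bonds change the electronic energy at B3LYP-D3(BJ)/def2-SVP in the gas phase is 76.2 kcal/mol above the minimum at the reactant end of the path, with N7-H9 at 1.10 Å (bond order 0.70), C9-H9 at 1.52 Å (0.18).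

One question is left: how high is the barrier? For the path you have just followed, the calculation gives an 81.7 kcal/mol barrier in electronic energy above the minimum at the reactant end of the path at B3LYP-D3(BJ)/def2-SVP in the gas phase. On the same geometries, the second method gives a 79.1 kcal/mol barrier in electronic energy above the minimum at the reactant end of the path at ωB97M-V/def2-TZVP//B3LYP-D3(BJ)/def2-SVP in the gas phase.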